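`C[SiH:7](C)[CH2:4]/[CH:3]=[CH:1]/c1ccc(Cl)cc1`

How far has Si7 parted from C4 when it reaches C1 in the step `C[SiH:7](C)[CH2:4]/[CH:3]=[CH:1]/c1ccc(Cl)cc1>>C[SiH:7](C)[C@@H:1](c1ccc(Cl)cc1)[CH:3]=[CH2:4]`, and how high is the climb?

As drawn, from left to right, this step is a 1,3-silyl shift of an allylsilane.

The reactant has a silicon atom carrying two methyl groups and one hydrogen, attached to the methylene carbon C4. C4 is joined to C3, C3 is double-bonded to C1, and C1 carries the chlorophenyl ring. In the product, silicon stands on C1, the carbon with the ring, and C4 is the terminal carbon of a vinyl group. Si7-C1 forms and Si7-C4 breaks. C3-C1 drops to a single bond and C4-C3 rises to a double bond. Does silicon let go of C4 before it holds C1, does an intermediate lie between the two events, and where on the path does the saddle point stand?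

In the calculation, the path runs in one stage, and the saddle point has a single imaginary frequency of 285i cm-1. The reactant starts with Si7-C4 measuring 1.91 Å at the reactant end of the path, and the saddle point has 2.40 Å for Si7-C1 and 2.46 Å for Si7-C4 at the transition state. The product ends with Si7-C1 measuring 1.93 Å at the product end of the path.

Charges are IAO charges and bond orders are Wiberg bond orders in the IAO basis, at B3LYP-D3(BJ)/def2-SVP. How far has each silicon-carbon bond come on that measure? Si7-C4 stands at 82% of its change in bond order at the transition state, with a bond order of 0.18 for Si7-C4. Si7-C1 stands at 25% of its change in bond order, with a bond order of 0.22 for Si7-C1. Along the path Si7-C1 lags behind Si7-C4. On average the two forming and breaking bonds stand at 54% of their change in bond order at the transition state, and this is a central transition state.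

What has become of the three-carbon chain at this point? Its two links show a bond order of 1.34 for C4-C3 at the transition state and a bond order of 1.22 for C3-C1.

Which atoms change their charge as silicon travels? Si7 goes from 0.96 e on Si7 at the reactant end of the path to 1.04 e on Si7 at the transition state. The receiving carbon goes from -0.16 e on C1 at the reactant end of the path to -0.27 e on C1 at the transition state.

Now the height of the climb. Unless something else is named, an energy here is an electronic energy at ωB97X-D/def2-TZVP on geometries from B3LYP-D3(BJ)/def2-SVP in the gas phase, and a barrier is counted from the reactant at its lowest located minimum. The calculation gives a barrier in electronic energy above the reactant at its lowest located minimum at ωB97X-D/def2-TZVP//B3LYP-D3(BJ)/def2-SVP in the gas phase that comes to 48.9 kcal/mol. Where does the step end? It closes with a reaction energy in electronic energy between the separate, relaxed molecules of the two sides at ωB97X-D/def2-TZVP//B3LYP-D3(BJ)/def2-SVP in the gas phase that comes to 4.5 kcal/mol.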